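`C/[N:7]=[N+:6](\C)[N-:2]C(=O)C(F)(F)F.C1C[CH:3]=[CH:4]O1>>C[N:7]1[N:6](C)[N:2](C(=O)C(F)(F)F)[C@H:3]2CCO[C@@H:4]12`

`COC(=O)[N-:2]/[N+:6](C)=[N:7]/C.C1C[CH:3]=[CH:4]O1>>COC(=O)[N:2]1[N:6](C)[N:7](C)[C@H:4]2OCC[C@@H:3]12`

The two reactions shown share their class: either one, taken from left to right as drawn, is a 1,3-dipolar cycloaddition of an azimine to an alkene.

Both the trifluoroacetyl member and the methoxycarbonyl member start from the same alkene, a five-membered ring of four carbons and one oxygen, with its double bond between C3 and C4 and the ring oxygen on C4. Both also use the same chain of three nitrogens: N7 carries a methyl group and is double-bonded to N6, N6 carries a methyl group and a formal plus charge, and N2 carries a formal minus charge and one further group, which is what differs between the two.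

On the left-hand side of each reaction stand these two separate molecules. On the right-hand side stands one molecule with two five-membered rings that share C3 and C4, the new ring running N7, N6, N2, C3, C4. The right-hand side has two bonds that the left-hand side has not: N7-C4 and N2-C3. N7-N6 drops to a single bond, and C4-C3 drops to a single bond. The formal charges on N6 and N2 are gone.

The changed group sits on N2 on both sides of the arrow. In the trifluoroacetyl member it is a carbonyl carbon carrying a trifluoromethyl group; in the methoxycarbonyl member it is a carbonyl carbon carrying a methoxy group. N2 is an atom whose bonds change, so the carbonyl carbon stands directly on such an atom, and the trifluoromethyl or methoxy part lies one atom further off.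

Reactants and products keep the structures optimised at B3LYP-D3(BJ)/def2-SVP, where their harmonic frequencies are computed as well; one definition serves both members: right-hand side less left-hand side, taken between the separate, relaxed molecules of the two sides; the four reaction energies are computed at B3LYP-D3(BJ)/def2-SVP for the gas phase; lower means more negative or less positive, and a lower member is named only where the two differ by more than 1.0 kcal/mol; in the free energies the temperature is 298.15 K and each molecule is an ideal gas at 1 atm; where two molecules become one, the free motion of two is traded for vibration in one, and the entropy so lost puts the reaction energy in free energy above the electronic one.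

Taken in electronic energy, the reaction energy is -47.3 kcal/mol in the trifluoroacetyl member's case and -49.0 kcal/mol in the methoxycarbonyl member's, so that the methoxycarbonyl member lies 1.7 kcal/mol lower.

In free energy, -27.5 kcal/mol is computed as the reaction energy of the trifluoroacetyl member, -30.6 kcal/mol as that of the methoxycarbonyl member; the two differ by 3.1 kcal/mol, with the methoxycarbonyl member the lower.

The methoxycarbonyl member's reaction energy less the trifluoroacetyl member's equals the energy of an exchange on paper, in which the methoxycarbonyl member's reaction runs forwards and the trifluoroacetyl member's backwards.

On going from electronic energy to free energy the reaction energy of the trifluoroacetyl member shifts by +19.8 kcal/mol, the one of the methoxycarbonyl member by +18.4 kcal/mol; the difference was -1.7 kcal/mol and becomes -3.1 kcal/mol: a change of 1.4 kcal/mol.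

For 300 counted pairs from 222 reactions of the class, by size, reaction energies shift by 19.1 kcal/mol in the median and differences change by 0.6 kcal/mol; eight in ten differences change by no more than 1.0 kcal/mol; a lower member is named in electronic energy in 235 pairs; in free energy that member stays lower in 219, gives way in none, and the call is too close in 16; the pairs counted for the class include this pair.

For one more pair from the class, carry the difference in electronic energy over unchanged; eight times out of ten the difference in free energy lies within 1.0 kcal/mol of that; of the 235 ranked pairs the ranking survives in 219; a difference changes by 0.6 kcal/mol in the median, a reaction energy on its own shifts by 19.1 kcal/mol: at least twice as much; the accuracy of the harmonic treatment is not what these counts test.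

This pair's own difference changes by 1.4 kcal/mol between the two settings, outside the rule's 1.0 kcal/mol; the methoxycarbonyl member stays the lower member, in electronic energy and in free energy.

How often such an estimate holds was counted on some computed cases of the class; for further cases it may hold less often.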